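`C/[N+:8]([CH2-:2])=[CH:6]/C.C/[CH:4]=[CH:3]\CC#N`

Notes to self, worked through from the structures. The ring of atoms to keep in view has five members: C2, N8, C6, C4 and C3. C2, N8 and C6 belong to one molecule, C4 and C3 to the other. The step as drawn: `C/[N+:8]([CH2-:2])=[CH:6]/C.C/[CH:4]=[CH:3]\CC#N>>C[N:8]1[CH2:2][C@@H:3](CC#N)[C@@H:4](C)[C@@H:6]1C`. The step drawn here, read from left to right, is a 1,3-dipolar cycloaddition of an azomethine ylide to an alkene.

Reading the left side: N8 carries a methyl group and a formal positive charge, and it is double-bonded to C6. C2 is a methylene end on N8 with a formal negative charge. C6 carries a methyl group of its own. In the other molecule, C4 and C3 share the double bond; C4 carries a methyl group and C3 a cyanomethyl group.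

Reading the right side: two bonds form, C6-C4 and C2-C3. C6-N8 drops to a single bond, and C4-C3 drops to a single bond too. N8 keeps its methyl group and has single bonds to C2 and C6, and the formal charges are gone. C2 is a ring methylene between N8 and C3. The cyano group is drawn alike on both sides. C3, C4 and C6 are drawn with defined stereochemistry in the ring. The transition state computed here is endo, with methyl as the reference group.

Conventions for these notes. Here the level is B3LYP-D3(BJ)/def2-SVP in the gas phase, energies are told in electronic energy and a barrier is measured from the complex of the two partners, save where something else is named. The bond orders are of Wiberg's kind, in the IAO basis. The path has a single stage.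

The atoms to look at are C6 and C4, and C2 and C3: once 1% of the stretch of the path in which the bonds change lies behind, the electronic energy at B3LYP-D3(BJ)/def2-SVP in the gas phase has come to 1.9 kcal/mol above the complex of the two partners; C6-C4 measures 2.78 Å (bond order 0.08), C2-C3 measures 2.91 Å (0.07).

Where does the transition state lie? 36% of the stretch of the path in which the bonds change lies before the transition state.

How high does it stand? The calculation gives a 5.5 kcal/mol barrier at B3LYP-D3(BJ)/def2-SVP in the gas phase, in electronic energy, above the complex of the two partners. Beside that stands a 7.5 kcal/mol barrier at ωB97M-V/def2-TZVP//B3LYP-D3(BJ)/def2-SVP in the gas phase, in electronic energy, above the complex of the two partners.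

How far have the forming bonds come at the transition state? At the transition state the two forming bonds stand, on average, at 26% of their change in bond order; under 40% counts as early and over 60% as late, so it is early; the per cent of the stretch measures something else, the place on the way.

Then C6-C4 and C2-C3 once more: once 97% of the stretch of the path in which the bonds change lies behind, the electronic energy at B3LYP-D3(BJ)/def2-SVP in the gas phase has come to 42.7 kcal/mol below the complex of the two partners; C6-C4 measures 1.64 Å (bond order 0.93), C2-C3 measures 1.71 Å (0.92).

The path goes on beyond the point at 97% of that stretch: the energy there is still 16.4 kcal/mol above the minimum at the product end of the path. The step has a reaction energy of -59.1 kcal/mol at B3LYP-D3(BJ)/def2-SVP in the gas phase, in electronic energy, between the minima at the two ends of the path.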